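Here is the step as drawn, and I want you to read it with me: `c1c([c:3]c(cc1-c1c(=O)n(oc1C)C)N(C[CH:9]=[CH2:4])C(c1ccco1)=O)-c1cc(C(=O)C)ccc1OCC>>c1ccc(o1)C(N1C[C@H:9]([c:3]2c(cc(cc12)-c1c(C)on(C)c1=O)-c1c(OCC)ccc(c1)C(=O)C)[CH2:4])=O`. Which bonds have to be made and which broken? C9-C3 forms, and no bond breaks outright. C4-C9, the double bond of the allyl group, becomes a single bond, and in the drawn product the radical centre sits on C4, a methylene end. Now look around C3, the ring carbon that bears the radical in the reactant. What are its neighbours? On one side you find the ring carbon that holds the nitrogen, and on the other the ring carbon that holds the second aryl ring, with its ethoxy and acetyl groups. The nitrogen bears the allyl group and a carbonyl group with a furan ring on it. C9 is the inner alkene carbon, and C4 is the terminal one. In kind, the step is a closure of a five-membered ring by an aryl radical onto an allyl group.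

Ask two things of the transition state: how far apart are C9 and C3, and how much has C4-C9 changed? The reactant shows C4-C9 of length 1.33 Å in the path's first minimum. The transition state shows C9-C3 measuring 2.34 Å at the saddle point and C4-C9 at 1.34 Å in the transition state. The product shows C9-C3 of length 1.53 Å in the path's last minimum and C4-C9 at 1.48 Å at the path's end.

Now for the energies. For what comes next, counting starts at the minimum on the reactant side, with gas-phase electronic energy. Geometries and energies were taken from OrbMol v2, which is a neural network potential. How high is the climb? The computation gives a barrier that comes to 1.6 kcal/mol. And where does the step finish? The closure has a reaction energy of -34.3 kcal/mol from one end of the path to the other. The barrier is that of one initial conformer. The potential approximates ωB97M-V with def2-TZVPD.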